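I start with what is drawn. The formyl member is `c1ccc([N+:5](=[CH2:4])[O-:8])cc1.O=C[CH:7]=[CH2:9]>>O=C[C@@H:7]1[O:8][N:5](c2ccccc2)[CH2:4][CH2:9]1`. The methyl member is `c1ccc([N+:5](=[CH2:4])[O-:8])cc1.C[CH:7]=[CH2:9]>>C[C@@H:7]1[O:8][N:5](c2ccccc2)[CH2:4][CH2:9]1`. I read the dipole the same way in both: C4 is a methylene end on N5, N5 carries the phenyl ring, and O8 sits on N5. On the alkene, C9 is the bare methylene end and C7 carries the group. Two bonds form: C4-C9 and O8-C7. So a ring of five atoms closes, with O8, N5, C4, C9 and C7 in it.

The one change sits on C7. That atom gains a bond, to O8. Formyl in one member, methyl in the other. Nothing else differs.

Now for what the structures alone would lead one to expect. The forecaster reasoned that a methyl group would do nothing to lower the alkene's empty orbital. It reasoned that the methyl alkene would behave like an unactivated one. The forecaster expected the formyl group to pull electron density out of the double bond and to lower that empty orbital strongly. It thought the termini of the dipole would then find a much better match. The forecaster concluded that the formyl member would have the distinctly lower barrier, by an amount typical for turning an unactivated alkene into a conjugated enal.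

The setting, unless another is named: electronic energy, ωB97M-V/def2-TZVP//B3LYP-D3(BJ)/def2-SVP, the gas phase, with a barrier measured from the separated molecules. The members are compared by their endo transition states, and the exo ones are left out. The order of the pair: the blind forecast that the formyl member would have the lower barrier holds: the barrier in electronic energy above the separated molecules at ωB97M-V/def2-TZVP//B3LYP-D3(BJ)/def2-SVP in the gas phase for the methyl member, 10.4 kcal/mol, is higher than that for the formyl member, 5.8 kcal/mol. As for the size of the gap, the blind forecast of 5.0 kcal/mol for the gap by which the formyl member would lie below the other, both barriers taken in electronic energy above the separated molecules at ωB97M-V/def2-TZVP//B3LYP-D3(BJ)/def2-SVP in the gas phase, came out 0.4 kcal/mol too large, which counts as a hit. Going from one member to the other, the barrier in electronic energy above the separated molecules at ωB97M-V/def2-TZVP//B3LYP-D3(BJ)/def2-SVP in the gas phase of the formyl member lies 4.6 kcal/mol below that of the methyl member.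

I now look inside each transition state. By bond order is meant the Wiberg bond order in the IAO basis, by charge the IAO charge, at B3LYP-D3(BJ)/def2-SVP. The group stands on C7. The bond I ask about now is O8-C7. The share of its change in bond order that O8-C7 has made at the transition state of the methyl member, 30%, is larger than that at the transition state of the formyl member, 21%. Then I turn to the other new bond, C4-C9, between the two methylene ends. C4-C9 stands at 43% of its change in bond order at the transition state of the formyl member, and C4-C9 stands at 38% of its change in bond order at the transition state of the methyl member. Inside the formyl member I can rank the two bonds: at the transition state of the formyl member, O8-C7 is less advanced than C4-C9. Where on the path do these structures stand? The transition state is early in both members. Where does the step end? The reaction energy in electronic energy between the separate, relaxed molecules of the two sides at ωB97M-V/def2-TZVP//B3LYP-D3(BJ)/def2-SVP in the gas phase for the methyl member, -40.5 kcal/mol, is lower than that for the formyl member, -37.3 kcal/mol.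

Back to the transition states, atom by atom, with the charges. I begin on C7, the atom that carries the group: the charge on C7 at the transition state of the formyl member, -0.16 e, is more negative than that at the transition state of the methyl member, -0.06 e. Its new partner O8 comes next: the charge on O8 at the transition state of the formyl member, -0.42 e, is more positive than that at the transition state of the methyl member, -0.47 e. On C4, the charge on C4 at the transition state of the methyl member, -0.18 e, and that at the transition state of the formyl member, -0.18 e, are about the same. The atom left is C9: the charge on C9 at the transition state of the formyl member, -0.26 e, is more positive than that at the transition state of the methyl member, -0.32 e. Does the charge on C9 go with the barrier in this pair?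

In this pair the lower barrier in electronic energy above the separated molecules at ωB97M-V/def2-TZVP//B3LYP-D3(BJ)/def2-SVP in the gas phase goes with the less negative charge on C9 at the transition state.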